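A: Start at the reactant end, with the ring of `O=[C:3]1[CH:5]=[C:8](c2cccc(Cl)c2)[CH2:7]1`. It has four ring atoms: C3 carries the carbonyl oxygen, C5 is a ring carbon with one hydrogen, C8 bears the chlorophenyl group, and C7 is a methylene carbon. C3 is bonded to C5 and C7, and C5 is doubly bonded to C8.
B: Give me the step as drawn, with the labels.
A: The step runs `O=[C:3]1[CH:5]=[C:8](c2cccc(Cl)c2)[CH2:7]1>>O=[C:3]=[CH:5][C:8](c1cccc(Cl)c1)=[CH2:7]`.
B: Read the bonds off that.
A: One ring bond breaks, C3-C7. C3-C5 rises to a double bond. C8-C7 rises to a double bond. C5-C8 drops to a single bond.
B: And the right-hand side?
A: C3 now holds two double bonds, one to the oxygen and one to C5. C7 is a terminal methylene carbon on C8, which still bears the chlorophenyl group. The chlorophenyl ring is the only ring left.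
A: The step drawn here, read from left to right, is an electrocyclic ring opening of a cyclobutenone to a vinylketene.
B: What do the numbers along the path refer to?
A: Read every energy as electronic energy at B3LYP-D3(BJ)/def2-SVP in the gas phase unless the sentence names something else, and every barrier as measured from the minimum at the reactant end of the path. The bond orders are of Wiberg's kind, in the IAO basis.
B: Take C3-C7, the bond that breaks. What are its length and bond order at the opening of the stretch in which the bonds change?
A: In the calculation, once 1% of the stretch of the path in which the bonds change lies behind, the electronic energy at B3LYP-D3(BJ)/def2-SVP in the gas phase has come to 7.7 kcal/mol above the minimum at the reactant end of the path; C3-C7 measures 1.66 Å (bond order 0.87).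
B: Stay on C3-C7. What are its length and bond order close to the top of the profile?
A: For that bond, once 49% of that stretch lies behind, the energy has come to 24.7 kcal/mol; C3-C7 measures 2.06 Å (bond order 0.51). The point at 49% of that stretch is not the path's end: its energy stands 23.5 kcal/mol above the minimum at the product end of the path. The calculation gives a 1.2 kcal/mol reaction energy between the minima at the two ends of the path, in electronic energy at B3LYP-D3(BJ)/def2-SVP in the gas phase.
B: Where does the transition state lie?
A: The transition state lies at 55% of the stretch of the path in which the bonds change.
B: At what point does C3-C7 reach half of its change?
A: C3-C7 reaches half of its change at 51% of that stretch.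
B: How high is the transition state?
A: The climb comes to a barrier of 25.2 kcal/mol above the minimum at the reactant end of the path, in electronic energy at B3LYP-D3(BJ)/def2-SVP in the gas phase, beside a barrier of 27.7 kcal/mol above the minimum at the reactant end of the path, in electronic energy at ωB97M-V/def2-TZVP//B3LYP-D3(BJ)/def2-SVP in the gas phase.
B: How far has the bond change come at the transition state?
A: Judged by how far the bond change has come at the transition state, 56% (under 40% early, over 60% late), the transition state is central; the per cent of the stretch says where it lies on the way, which is another measure.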